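In `NC(=O)C[C:3]([N:8]=[CH2:7])=[CH2:5]>>NC(=O)C[C-:3]1[N+:8](=[CH2:7])[CH2:5]1`, C5-N8 forms and C3-C5 drops to a single bond. Sorted by what happens to the bonds, this step stands with steps that start from one molecule, from a public data set, recomputed alike, in which likewise a carbon-nitrogen bond forms and a carbon-carbon double bond becomes a single bond. Of a structure only the changing bonds, and which of them have an atom in common, decide on membership; 10 non-hydrogen atoms is the largest member's size.

The reactant is one open-chain, uncharged molecule whose backbone runs C7, N8, C3, C5. C7 is a methylene end, double-bonded to N8. N8 carries no hydrogen and is joined by a single bond to C3. C3 carries a double bond to C5, the other methylene end, and it also bears the side chain: one methylene group leading to a primary amide group. C3 has no hydrogen of its own, and C5 has two. The nitrogen that reacts is the one in the backbone, and the amide nitrogen stands three bonds from C3. The new bond links the two atoms that sit at either side of C3. The product, an isomer of the reactant, has a new three-membered ring of C3, C5 and N8. In it N8 bears a formal positive charge, with two ring bonds and a double bond out of the ring to C7. C3 bears a formal negative charge, with two ring bonds and the side chain. C5 is now a ring methylene.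

The geometries come from B3LYP-D3(BJ)/def2-SVP; the barriers, electronic energies in the gas phase, count from the minimum at the reactant end of the path. From B3LYP/def2-SVP to B3LYP-D3(BJ)/def2-SVP this step's barrier goes from 63.9 kcal/mol to 64.8 kcal/mol: by +0.9 kcal/mol. Over 96 steps of the class, computed alike, that change has a median of -0.4 kcal/mol; its middle eight tenths run from -1.3 kcal/mol to +0.4 kcal/mol: this step lies over the upper end of that span. A small median move, -0.4 kcal/mol: the allowance is what to mind; take the barrier at B3LYP/def2-SVP of a next step computed alike and add the median of its class; the barrier at B3LYP-D3(BJ)/def2-SVP should lie within 0.9 kcal/mol of that: the sum lay that near in eight of ten or more of the steps counted. Left as it stands, this step's 63.9 kcal/mol at B3LYP/def2-SVP lies 0.9 kcal/mol from its barrier at B3LYP-D3(BJ)/def2-SVP; adding the median gives 63.5 kcal/mol and leaves 1.3 kcal/mol: outside the allowance; for this one step adding the median widens the miss. The 96 steps counted include this step.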